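The forecaster reasoned that this would be a fragmentation of the two-carbon link. I follow that thought by looking at the molecule myself. The reactant is `COC(O)N[CH2:5][CH2:2][NH2:9]`. C5 is a methylene group attached to the nitrogen next to the oxygen-bearing carbon. C2 is the neighbouring carbon, and it carries H2 and the amino nitrogen N9. The products are `COC(O)N[CH3:5]` and `[NH2+:9]=[CH-:2]`. I read off the changes. C5-C2 breaks. C2-H2 breaks. C5-H2 forms. C5 leaves as a methyl group on nitrogen. C2 stays with N9 and one hydrogen.

Now the forecaster's line of thought, step by step. The forecaster pictured a hydrogen shift coupled to the cleavage of the carbon-carbon bond. It reasoned that no heteroatom would assist the transfer, since the hydrogen would arrive at carbon. The forecaster thought that the nitrogen next to C5 would be poorly placed to help. It reasoned that the amine on C2 could only support the emerging one-carbon fragment by donating its lone pair. The forecaster judged that this donation would be the one feature easing the climb. The forecaster therefore expected a very demanding barrier. The forecaster argued that the one-carbon fragment would be a costly species, so the transition state should look like the products. It expected C5-C2 to be stretched a long way at that point. It expected H2 to be largely handed over, with C5-H2 stretched somewhat beyond an ordinary bond between carbon and hydrogen.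

I turn to the calculation. I start with geometry. The three atoms C5, C2 and H2 form the ring at the saddle point, and N9 sits outside it. The carbon-carbon bond begins with a C5-C2 distance of 1.54 Å at the reactant end of the path. The optimised saddle point has a C5-C2 distance of 2.38 Å at the transition state. On this separation, the forecast of 2.15 Å for C5-C2 came out 0.23 Å too short.

Next question: where is H2? It starts on C2, with a C2-H2 distance of 1.10 Å at the reactant end of the path. At the saddle point I find a C2-H2 distance of 1.19 Å at the transition state and a C5-H2 distance of 1.51 Å. The forecast of 1.45 Å for C5-H2 came out 0.06 Å too short, which counts as a hit.

What does the reactive mode move? The structure has a single imaginary frequency of 946i cm-1. Within that mode, C5-H2 makes up 81% of the stretching of the three forming and breaking bonds in the imaginary mode, and C5-C2 makes up 1% of the stretching of the three forming and breaking bonds in the imaginary mode.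

Now the height. One convention comes before it: unless something else is named, an energy here is an electronic energy at ωB97M-V/def2-TZVP on geometries from B3LYP-D3(BJ)/def2-SVP in the gas phase, and a barrier is counted from the minimum at the reactant end of the path. The climb comes out as a barrier in electronic energy above the minimum at the reactant end of the path at ωB97M-V/def2-TZVP//B3LYP-D3(BJ)/def2-SVP in the gas phase that comes to 81.6 kcal/mol. For the height, then, the blind forecast of 92.0 kcal/mol for the barrier in electronic energy above the minimum at the reactant end of the path at ωB97M-V/def2-TZVP//B3LYP-D3(BJ)/def2-SVP in the gas phase came out 10.4 kcal/mol too high.

The remaining question is how far the bonds have come at the top. I need a definition here: charges are IAO charges and bond orders are Wiberg bond orders in the IAO basis, at B3LYP-D3(BJ)/def2-SVP. I take the bonds one at a time. C5-C2 stands at 51% of its change in bond order at the transition state. C2-H2 stands at 29% of its change in bond order. C5-H2 stands at 28% of its change in bond order. So the handover of H2 is less advanced than the forecaster expected. For the set, on average the three forming and breaking bonds stand at 36% of their change in bond order. Regarding the position of the saddle point, the blind forecast that the transition state would be late does not hold: the transition state is early.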